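In `C[C:3](C)=[C:8]=O.Cl[C:7]#[CH:1]>>C[C:3]1(C)[C:8](=O)[C:7](Cl)=[CH:1]1`, two new bonds have to be made, C3-C1 and C8-C7. C3-C8 drops to a single bond, and C7-C1, a triple bond on the left, stands as a double bond on the right. As drawn, from left to right, this step is a [2+2] cycloaddition of a ketene with an alkyne to a cyclobutenone. The left side holds two molecules. The ketene `C[C:3](C)=[C:8]=O` carries two methyl groups on C3, and its C8 bears the oxygen atom through a double bond. The alkyne `[CH:1]#[C:7]Cl` carries a chlorine atom on C7 and a hydrogen atom on C1. The right side holds one molecule, `C[C:3]1(C)[CH:1]=[C:7](Cl)[C:8]1=O`, with a four-membered carbon ring. Its ring atoms run C3, C8, C7, C1 in that order, which places the carbonyl group at C8 next to the chlorine-bearing C7 and places the two methyl groups on C3 next to C1.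
Electronic energies in the gas phase are used throughout; each reaction energy is taken between the separate, relaxed molecules of the two sides; one set of geometries, optimised at B3LYP-D3(BJ)/def2-SVP, serves both levels. This step's reaction energy reads -46.7 kcal/mol at B3LYP/def2-SVP and -52.1 kcal/mol at B3LYP-D3(BJ)/def2-SVP; the shift is -5.4 kcal/mol. Within the class, over 76 counted steps, the median shift is -5.5 kcal/mol, with eight of ten between -7.5 kcal/mol and -4.1 kcal/mol; among those counted, this step lies inside that span. As to a further step of the class, its reaction energy at B3LYP/def2-SVP less 5.5 kcal/mol stands for the one at B3LYP-D3(BJ)/def2-SVP, with a margin of 2.0 kcal/mol (how far that span reaches from its median); the margin tells how well the one level can stand in for the other in this class, not how accurate either is. Applied to this step, the rule turns -46.7 kcal/mol into -52.2 kcal/mol (less 5.5 kcal/mol), where B3LYP-D3(BJ)/def2-SVP gives -52.1 kcal/mol, a gap of 0.1 kcal/mol, inside the margin.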